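One pair of starting structures, `Br[c:5]1[cH:1][cH:2]o[cH:8]1` and `COC(=O)[CH:7]=[CH2:3]`, and four ways to join them. What has to be known at the outset can be read off the drawing. The ring carbons C2 and C8 are each bonded to the ring oxygen, and both must take up an alkene carbon. C7 carries the ester group, C3 is the methylene end, and the bromine sits on C5, next to C8. What differs is which alkene carbon goes to which ring carbon.

On the para connection, C2-C7 forms and C8-C3 forms: `Br[c:5]1[cH:1][cH:2]o[cH:8]1.COC(=O)[CH:7]=[CH2:3]>>COC(=O)[C@H:7]1[C@@H:2]2O[C@@H:8]([C:5](Br)=[CH:1]2)[CH2:3]1`. On the meta connection the new bonds are C2-C3 and C8-C7: `Br[c:5]1[cH:1][cH:2]o[cH:8]1.COC(=O)[CH:7]=[CH2:3]>>COC(=O)[C@H:7]1[C@@H:8]2O[C@@H:2]([CH:1]=[C:5]2Br)[CH2:3]1`. Either way C7-C3 drops to a single bond, C2-C1 and C5-C8 drop to single bonds, and C1-C5 rises to a double bond. Each connection then comes in two forms, endo and exo, and that makes four products: endo para `COC(=O)[C@@H]1C[C@H]2O[C@@H]1C=C2Br`, exo para `COC(=O)[C@H]1C[C@H]2O[C@@H]1C=C2Br`, endo meta `COC(=O)[C@@H]1C[C@@H]2C=C(Br)[C@H]1O2` and exo meta `COC(=O)[C@@H]1C[C@H]2C=C(Br)[C@@H]1O2`. On all four paths the reacting atoms form a ring of six atoms at the transition state, with the ester carbonyl group s-cis to the reacting C7-C3 double bond.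

A sceptic wants three things settled. How far have the new bonds come at each transition state? How high is each barrier? Do those barriers separate the four paths at all?

The first question needs a yardstick: the bond orders are of Wiberg's kind, in the IAO basis and the charges are IAO charges, at B3LYP-D3(BJ)/def2-SVP. On that scale, how far along are the para paths? For that pair, on average the two forming bonds stand at 43% of their change in bond order at the transition state of the endo para path, and on average the two forming bonds stand at 44% of their change in bond order at the transition state of the exo para path. For the meta pair, on average the two forming bonds stand at 44% of their change in bond order at the transition state of the endo meta path, and on average the two forming bonds stand at 45% of their change in bond order at the transition state of the exo meta path. What kind of transition state does that amount to? The transition state is central in all four paths.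

The next thing to know is the height of each barrier, and for that the convention has to be stated: barriers are counted from the separated molecules; unless something else is named they are given in electronic energy, in the gas phase, at ωB97M-V/def2-TZVP//B3LYP-D3(BJ)/def2-SVP. For the para connection the calculation arrives at a barrier of 16.4 kcal/mol in electronic energy above the separated molecules at ωB97M-V/def2-TZVP//B3LYP-D3(BJ)/def2-SVP in the gas phase on the endo para path. Beside it stands a barrier of 17.4 kcal/mol in electronic energy above the separated molecules at ωB97M-V/def2-TZVP//B3LYP-D3(BJ)/def2-SVP in the gas phase on the exo para path. The meta connection comes to a barrier of 16.7 kcal/mol in electronic energy above the separated molecules at ωB97M-V/def2-TZVP//B3LYP-D3(BJ)/def2-SVP in the gas phase on the endo meta path. Its partner has a barrier of 18.0 kcal/mol in electronic energy above the separated molecules at ωB97M-V/def2-TZVP//B3LYP-D3(BJ)/def2-SVP in the gas phase on the exo meta path. All four span a range of 1.6 kcal/mol between the lowest and the highest value of the barrier in electronic energy above the separated molecules at ωB97M-V/def2-TZVP//B3LYP-D3(BJ)/def2-SVP in the gas phase in the series.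

Can the two endo paths be told apart? The barrier in electronic energy above the separated molecules at ωB97M-V/def2-TZVP//B3LYP-D3(BJ)/def2-SVP in the gas phase of the endo para path and that of the endo meta path lie 0.3 kcal/mol apart, which counts as about the same. A careful reader stops there: the endo para path and the endo meta path lie too close to name a winner. And each para path against its endo or exo partner? The barrier in electronic energy above the separated molecules at ωB97M-V/def2-TZVP//B3LYP-D3(BJ)/def2-SVP in the gas phase of the endo para path lies 1.1 kcal/mol below that of the exo para path. What of the two paths that share neither name? The barrier in electronic energy above the separated molecules at ωB97M-V/def2-TZVP//B3LYP-D3(BJ)/def2-SVP in the gas phase on the endo meta path, 16.7 kcal/mol, and that on the exo para path, 17.4 kcal/mol, are about the same.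

And the products, once relaxed? In rising order of the reaction energy in electronic energy between the separate, relaxed molecules of the two sides at ωB97M-V/def2-TZVP//B3LYP-D3(BJ)/def2-SVP in the gas phase: the endo meta path, -17.5 kcal/mol, and the endo para path, -17.2 kcal/mol, and the exo para path, -16.7 kcal/mol, and the exo meta path, -16.6 kcal/mol, about the same.

That leaves the transition states themselves, one question at a time. Do the two new bonds grow evenly? In rising order of the synchronicity at the transition state: the endo para path, 0.72, and the exo para path, 0.74, and the endo meta path, 0.77, about the same; the exo meta path, 0.83. Do the alkene carbons carry different charges on the two endo paths? The calculation places -0.23 e on C7 at the transition state of the endo para path and -0.25 e on C3. Beside these stand -0.26 e on C3 at the transition state of the endo meta path and -0.23 e on C7. Which of the two new bonds has come further on the para connection? At the transition state of the endo para path, C2-C7 is less advanced than C8-C3. The exo form remains to be checked: at the transition state of the exo para path, C2-C7 is less advanced than C8-C3.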